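`CO[C:9]1=[CH:3][C@H:2]2[C:5](=O)[O:11][C@@H:1]1[C:6](C)=[C:4]2C(F)(F)F`

A: Start at the two bridgeheads. C1 carries the bridge oxygen O11 and stands next to C9, which bears the methoxy group, and next to C6, which bears the methyl group. C2 carries the carbonyl carbon C5 and stands next to C3 and next to C4, which bears the trifluoromethyl group.

B: Write out the step.

A: As drawn, it is `CO[C:9]1=[CH:3][C@H:2]2[C:5](=O)[O:11][C@@H:1]1[C:6](C)=[C:4]2C(F)(F)F>>CO[c:9]1[cH:3][cH:2][c:4](C(F)(F)F)[c:6](C)[cH:1]1.O=[C:5]=[O:11]`.

B: What class is that?

A: As drawn, from left to right, this step is a retro-Diels-Alder loss of carbon dioxide from the bicyclic adduct of a 2-pyrone and an alkyne.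

B: Which bonds go?

A: C2-C5 and C1-O11 break. The bridge leaves as carbon dioxide, and the six-membered carbon ring stays behind as a benzene ring.

B: What would one expect for the barrier from those groups?

A: The forecaster reasoned that the methoxy group on C9 would relieve positive character at C1 while C1-O11 stretched, and that this would lower the barrier, but the premise is probably mistaken, since C9 is the middle carbon of an allyl unit, where a donor cannot share that charge by resonance. It thought the trifluoromethyl group on C4 would matter less, since it stood on neither breaking bond. The forecaster reasoned that the frame would hold the bridge close to the shape of departing carbon dioxide and would demand little reorganization, but it was mistaken about the shape, since the bridge is bent at C5 and must straighten to give linear carbon dioxide.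

B: And the driving force?

A: The forecaster expected a strong pull from opening the bicyclic frame, from the new benzene ring and from the two strong double bonds of carbon dioxide. It thought that turning two single bonds into pi bonds and making one extra molecule would work against this. It concluded that the step should still run downhill in electronic energy.

B: How high is the saddle point?

A: What follows is electronic energy at ωB97M-V/def2-TZVP on geometries from B3LYP-D3(BJ)/def2-SVP in the gas phase wherever nothing else is named, with each barrier counted from the reactant at its lowest located minimum. The step has a barrier in electronic energy above the reactant at its lowest located minimum at ωB97M-V/def2-TZVP//B3LYP-D3(BJ)/def2-SVP in the gas phase that comes to 24.5 kcal/mol. The blind forecast of 28.0 kcal/mol for the barrier in electronic energy above the reactant at its lowest located minimum at ωB97M-V/def2-TZVP//B3LYP-D3(BJ)/def2-SVP in the gas phase came out 3.5 kcal/mol too high.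

B: And with zero-point energy?

A: The saddle point then shows a barrier in electronic energy with zero-point energy above the reactant at its lowest located minimum at ωB97M-V/def2-TZVP//B3LYP-D3(BJ)/def2-SVP in the gas phase that comes to 22.5 kcal/mol.

B: The enthalpy of activation is the enthalpy of the saddle point minus that of the reactant, so it holds the zero-point energy and the thermal energy of both.

A: On that count the step has a barrier in enthalpy above the reactant at its lowest located minimum at ωB97M-V/def2-TZVP//B3LYP-D3(BJ)/def2-SVP in the gas phase that comes to 22.7 kcal/mol.

B: Free energy?

A: The harmonic treatment gives a barrier in free energy (harmonic, 1 atm) above the reactant at its lowest located minimum at ωB97M-V/def2-TZVP//B3LYP-D3(BJ)/def2-SVP in the gas phase that comes to 22.2 kcal/mol. Grimme's handling of the low modes gives a barrier in free energy (low modes after Grimme, 1 atm) above the reactant at its lowest located minimum at ωB97M-V/def2-TZVP//B3LYP-D3(BJ)/def2-SVP in the gas phase that comes to 22.3 kcal/mol.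

B: And the standard state?

A: The molar state with harmonic modes has a barrier in free energy (harmonic, 1 M) above the reactant at its lowest located minimum at ωB97M-V/def2-TZVP//B3LYP-D3(BJ)/def2-SVP in the gas phase that comes to 22.2 kcal/mol. With Grimme's low modes it has a barrier in free energy (low modes after Grimme, 1 M) above the reactant at its lowest located minimum at ωB97M-V/def2-TZVP//B3LYP-D3(BJ)/def2-SVP in the gas phase that comes to 22.3 kcal/mol.

B: Where does the step lead?

A: The path shows a reaction energy in electronic energy between the minima at the two ends of the path at B3LYP-D3(BJ)/def2-SVP in the gas phase that comes to -51.5 kcal/mol. It also shows a reaction energy in electronic energy between the minima at the two ends of the path at ωB97M-V/def2-TZVP//B3LYP-D3(BJ)/def2-SVP in the gas phase that comes to -46.1 kcal/mol. The step has a reaction energy in electronic energy between the separate, relaxed molecules of the two sides at ωB97M-V/def2-TZVP//B3LYP-D3(BJ)/def2-SVP in the gas phase that comes to -42.4 kcal/mol. The blind forecast of -52.0 kcal/mol for the reaction energy in electronic energy between the separate, relaxed molecules of the two sides at ωB97M-V/def2-TZVP//B3LYP-D3(BJ)/def2-SVP in the gas phase came out 9.6 kcal/mol too low.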